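`C[N+:9](=[CH2:2])[N-:6]C(=O)C(F)(F)F.c1cc(C[C:7]#[CH:1])co1`

Start with the drawing, as with any new substrate pair. In the first molecule, N9 carries a methyl group and a formal plus charge, and it is double-bonded to C2, a methylene carbon with two hydrogens and no other group. N9 is also bonded to N6, which carries the formal minus charge and a trifluoroacetyl group, so a carbonyl sits right next to that reacting nitrogen. The three fluorines are on the carbon beyond that carbonyl. The alkyne is a terminal one: C1 bears its single hydrogen, and C7 bears a methylene link that runs out to a furan ring. Neither alkyne carbon touches that ring directly.

The step as drawn is `C[N+:9](=[CH2:2])[N-:6]C(=O)C(F)(F)F.c1cc(C[C:7]#[CH:1])co1>>C[N:9]1[CH2:2][C:7](Cc2ccoc2)=[CH:1][N:6]1C(=O)C(F)(F)F`. The step drawn here, read from left to right, is a 1,3-dipolar cycloaddition of an azomethine imine to an alkyne.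

Two bonds form, C2-C7 and N6-C1. C2-N9 drops to a single bond, and the triple bond C7-C1 ends up as a double bond in the drawn product. The methyl group, the trifluoroacetyl group and the furan arm all stay on the atoms that carried them. The drawn product holds a new five-membered ring.

For anyone weighing this coupling, the open matters are the height of the climb and the energy on offer along the way. What follows is electronic energy at B3LYP-D3(BJ)/def2-SVP in the gas phase, with each barrier counted from the complex of the two partners, wherever nothing else is named. The bond orders are of Wiberg's kind, in the IAO basis and the charges are IAO charges.

Look at the gaps C2-C7 and N6-C1: the point at 2% of the stretch of the path in which the bonds change has an electronic energy at B3LYP-D3(BJ)/def2-SVP in the gas phase of 5.8 kcal/mol above the complex of the two partners, with 2.69 Å for C2-C7 (bond order 0.06), 2.58 Å for N6-C1 (0.06). Along the path the bonds change in one stage.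

Where does the transition state lie? The transition state lies at 34% of the stretch of the path in which the bonds change.

How high is it? The calculation gives an 11.8 kcal/mol barrier above the complex of the two partners, in electronic energy at B3LYP-D3(BJ)/def2-SVP in the gas phase. The same climb comes out as a 15.3 kcal/mol barrier above the complex of the two partners, in electronic energy at ωB97M-V/def2-TZVP//B3LYP-D3(BJ)/def2-SVP in the gas phase.

How far have the two forming bonds come there? The two forming bonds have made 28% of their change in bond order at the transition state, on average: by that measure (under 40% early, over 60% late) it is early; where it lies on the way, in per cent of the stretch, is another measure.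

Now look again at the atom pairs C2 and C7, N6 and C1: the point at 75% of the stretch of the path in which the bonds change has an electronic energy at B3LYP-D3(BJ)/def2-SVP in the gas phase of 14.9 kcal/mol below the complex of the two partners, with 1.58 Å for C2-C7 (bond order 0.91), 1.89 Å for N6-C1 (0.73).

From the point at 75% of that stretch the energy has 41.0 kcal/mol yet to fall to the minimum at the product end of the path. The step has a reaction energy of -55.9 kcal/mol between the minima at the two ends of the path, in electronic energy at B3LYP-D3(BJ)/def2-SVP in the gas phase.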